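`CN(C)C(=O)[C@@H:3]1[CH2:8][O:9][C:7]1=O`

C3-C8 breaks and O9-C7 breaks; C3-C7 rises to a double bond and C8-O9 rises to a double bond. Those four changes are the whole step. Look at the starting material, `CN(C)C(=O)[C@@H:3]1[CH2:8][O:9][C:7]1=O`: C3, C8, O9 and C7 make up a four-membered lactone ring, and C3 carries the dimethylamide group. The ring comes apart into two molecules, the ketene `CN(C)C(=O)[CH:3]=[C:7]=O`, with the dimethylamide group on C3, and formaldehyde, `C=O`.

As someone who makes molecules, I want a price for this fragmentation. The saddle point and the minima on both sides were optimised at B3LYP-D3(BJ)/def2-SVP, and the saddle point found there has the amide carbonyl group s-trans to the forming C3-C7 double bond. The other two levels, B3LYP-D3(BJ)/def2-TZVP and M06-2X/6-311+G(d,p), are single points on those same geometries. What does each change of level do to the barrier, in which direction and by how much? How high is the barrier at each level? And what does the finished reaction come to at each?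

The level is B3LYP-D3(BJ)/def2-SVP in the gas phase and the energies are given in electronic energy, unless something else is named; a barrier is counted from the reactant at its lowest located minimum.

Take the basis set first. In electronic energy in the gas phase, the change from B3LYP-D3(BJ)/def2-SVP to B3LYP-D3(BJ)/def2-TZVP//B3LYP-D3(BJ)/def2-SVP lowers the barrier, counted from the reactant at its lowest located minimum, by 3.7 kcal/mol.

Now a different functional with a different basis set. In electronic energy in the gas phase, the change from B3LYP-D3(BJ)/def2-SVP to M06-2X/6-311+G(d,p)//B3LYP-D3(BJ)/def2-SVP raises the barrier, counted from the reactant at its lowest located minimum, by 4.7 kcal/mol.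

With the shifts in hand, here are the barriers themselves. The barrier in electronic energy above the reactant at its lowest located minimum in the gas phase, always with the saddle point and the minima on both sides as optimised at B3LYP-D3(BJ)/def2-SVP, comes to 58.3 kcal/mol at B3LYP-D3(BJ)/def2-SVP, 54.7 kcal/mol at B3LYP-D3(BJ)/def2-TZVP and 63.0 kcal/mol at M06-2X/6-311+G(d,p).

What remains is the price of the finished fragmentation, with the ketene and formaldehyde apart from each other. The calculation puts the fragmentation at a reaction energy of 34.5 kcal/mol in electronic energy between the separate, relaxed molecules of the two sides at B3LYP-D3(BJ)/def2-SVP in the gas phase. Going to the other basis set, the same fragmentation carries a reaction energy of 28.4 kcal/mol in electronic energy between the separate, relaxed molecules of the two sides at B3LYP-D3(BJ)/def2-TZVP//B3LYP-D3(BJ)/def2-SVP in the gas phase. The last entry for this ring opening is a reaction energy of 33.7 kcal/mol in electronic energy between the separate, relaxed molecules of the two sides at M06-2X/6-311+G(d,p)//B3LYP-D3(BJ)/def2-SVP in the gas phase.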